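`[H]/N=[C:9](C(C)=CN)\[C:2](=[N:4]\[H])[NH2:1]`

Here is the reactant, `[H]/N=[C:2](N)/[C:9](=N\[H])[C:8](C)=[CH:3]N`. C2 carries an amino group and an imine nitrogen, and it is bonded to C9. C9 carries an imine nitrogen of its own and is bonded to C8. C8 bears a methyl group and stands in a double bond to C3, which bears an amino group and one hydrogen.

What changes? Two channels share this reactant, and C9-C2 breaks in both. Channel 2 is drawn like this: `[H]/N=[C:2](N)/[C:9](=N\[H])[C:8](C)=[CH:3]N>>[H]/N=[C:2](\N)[C@@H:3](N)[C:8](C)=[C:9]=N`. C2-C3 forms and C9-C2 breaks, C9-C8 rises to a double bond, and C8-C3 drops to a single bond. In the product C9 stands in double bonds to C8 and to its nitrogen, and C3 is bonded to C2, C8, its amino group and one hydrogen. At the saddle point the reacting atoms form a ring of four atoms.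

Channel 1 is drawn here with N1 for the amino nitrogen on C2 and N4 for its imine nitrogen: `[H]/N=[C:9](C(C)=CN)\[C:2](=[N:4]\[H])[NH2:1]>>[H]/N=[C:9](/C(C)=C\N)[NH:4][C-:2]=[NH2+:1]`. C9-N4 forms and C9-C2 breaks, C2-N1 rises to a double bond, and C2-N4 drops to a single bond. In the product C2 carries a formal negative charge and N1 a formal positive one. At the saddle point three of the four labelled atoms form a ring, and a bond that changes lies outside it.

What would you expect from the drawings alone? The forecaster pictured a tight three-membered arrangement of C2, N4 and C9 for channel 1. It reasoned that this arrangement would bring poor overlap. The forecaster thought that the divalent carbon in that product would remain a high-energy species. For channel 2 the forecaster expected a more open four-centre arrangement. It reasoned that the product there would be a normal closed-shell molecule. The forecaster expected that channel 2 would have the lower barrier, and it guessed a figure for the gap.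

Energies are given in electronic energy at B3LYP-D3/TZVP in the gas phase, unless something else is named, and a barrier is counted from the reactant as the data set optimised it on its own. The energies are the RGD1 data set's own, at B3LYP-D3/TZVP; the set assigned each saddle point to its reaction with a trained classifier and reports no path followed from any of them at a DFT level; bond orders and charges are ours, at B3LYP-D3(BJ)/def2-SVP on the data set's geometries.

Now the two barriers. The blind forecast that channel 2 would have the lower barrier does not hold: the barrier in electronic energy at B3LYP-D3/TZVP in the gas phase (above the reactant as the data set optimised it on its own) on channel 2, 79.8 kcal/mol, is higher than that on channel 1, 63.7 kcal/mol. Channel 1 has the lower barrier of the two channels told here, and the barrier in electronic energy at B3LYP-D3/TZVP in the gas phase (above the reactant as the data set optimised it on its own) of channel 2 lies 16.1 kcal/mol above that of channel 1. On the size of that gap: the blind forecast of 12.0 kcal/mol for the gap by which channel 2 would lie below the other, both barriers taken in electronic energy at B3LYP-D3/TZVP in the gas phase (above the reactant as the data set optimised it on its own), came out 28.1 kcal/mol too large.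

What can you see at the two saddle points? A word on terms: by bond order is meant the Wiberg bond order in the IAO basis, by charge the IAO charge, at B3LYP-D3(BJ)/def2-SVP on the data set's geometries. How far have the changing bonds come? The two channels are about the same in the mean share of their change in bond order that the two forming and breaking bonds have made and the synchronicity, all at the transition state. Inside channel 1, look at the two bonds at C9: at the transition state of channel 1, C9-C2 is less advanced than C9-N4.

What charge does C2 carry, the atom that sits on the breaking bond in both channels? The calculation has C2 with a charge of 0.14 e at the transition state of channel 2, beside C2 with a charge of 0.08 e at the transition state of channel 1.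

Last, the two products. The reaction energy in electronic energy at B3LYP-D3/TZVP in the gas phase (between the molecules of the two sides, each as the data set optimised it on its own) on channel 2, 15.5 kcal/mol, is lower than that on channel 1, 23.0 kcal/mol.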